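`COc1cccc(-c2cn[c:9]([N:4]=[N+:1]=[N-:2])[n:8]c2)c1`

The one bond to make is N8-N2, which forms between the pyrimidine ring nitrogen N8 and the end nitrogen N2 of the azide group, and no bond has to break. C9-N4, the link from the ring to the azide group, gains double-bond character. N1-N2 stays in place and ends up as a bond of the new ring. Written out in full, the reaction is `COc1cccc(-c2cn[c:9]([N:4]=[N+:1]=[N-:2])[n:8]c2)c1>>COc1cccc(-c2cn[c:9]3[n:4][n:1][n:2][n:8]3c2)c1`.

The starting material `COc1cccc(-c2cn[c:9]([N:4]=[N+:1]=[N-:2])[n:8]c2)c1` is a pyrimidine that carries two groups. Carbon C9 lies between N8 and the other ring nitrogen, and it holds the azide group through N4. The azide chain runs N4, N1, N2, with a formal plus charge on N1 and a formal minus charge on N2. N8 carries no group in the starting material. The ring carbon opposite C9 carries a phenyl ring, and this phenyl ring has a methoxy group meta to the link between the two rings. The two ring carbons on either side of that position each hold a hydrogen, and one of them is the neighbour of N8.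

The product `COc1cccc(-c2cn[c:9]3[n:4][n:1][n:2][n:8]3c2)c1` is an isomer of the starting material: it has the same atoms, and no hydrogen has moved. It has a five-membered ring of four nitrogens and one carbon, fused to a six-membered ring. The five-membered ring runs C9, N4, N1, N2, N8, and both rings share C9 and N8. N8 is now bonded to three ring atoms: C9, N2 and its carbon neighbour. The formal charges of the azide chain are gone from the drawing. The methoxyphenyl group stays on the same carbon of the six-membered ring, opposite C9, with its methoxy group unchanged.

As drawn, this reaction is an azide-tetrazole ring closure; a card of that class is counted over 38 such reactions that we have computed ourselves, each with a path that joins its two ends; all of them start from a 2-azidopyrimidine with a group at position 5. The level is ωB97M-V/def2-TZVP//B3LYP-D3(BJ)/def2-SVP in the gas phase, the energies are electronic, and a barrier counts from the minimum at the reactant end of the path. The card's median barrier is 24.2 kcal/mol, and eight of ten of its barriers lie between 23.9 kcal/mol and 24.5 kcal/mol. As an estimate for a member left out, the median of the others has a mean absolute error of 0.2 kcal/mol; for 100% of the members it lies within two kcal/mol. The card's estimate for this reaction, made without it, comes to 24.2 kcal/mol. Computed for this reaction itself, the barrier is 23.9 kcal/mol. That lies at the lower edge of the span of the card's middle eight tenths. The estimate is 0.3 kcal/mol too high; this miss is about as large as the card's mean error, 0.2 kcal/mol. At the saddle point, N8-N2 measures 1.93 Å to 1.94 Å in eight of ten of the card's reactions, 1.93 Å by the card's estimate and 1.94 Å in the calculation. The saddle point is early, judged by how far the bond changes have come.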